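Start with which groups sit on the reacting atoms in `FC(F)(F)[C@H:2]([C@H:3](c1ccccc1)[CH:1]=[CH2:8])[CH:9]=[CH2:4]>>FC(F)(F)/[CH:2]=[CH:9]\[CH2:4][CH2:8]/[CH:1]=[CH:3]/c1ccccc1`. On the left, C3 carries the phenyl group and C2 carries the trifluoromethyl group, and the single bond C3-C2 joins them. Each of these two carbons also bears a vinyl arm: C1 and C8 on C3, C9 and C4 on C2. The methylene ends of those arms are C8 and C4. Reading across the arrow, C8-C4 forms and C3-C2 breaks, C1-C3 and C2-C9 each rise to a double bond, and C8-C1 and C9-C4 each drop to a single bond.

As drawn, from left to right, this step is a Cope rearrangement.

The forecaster reasoned that the phenyl group on C3 would stabilise the partial radical character growing there as C3-C2 loosens. It expected the trifluoromethyl group on C2 to sit axial and cancel part of that benefit. The forecaster concluded that the barrier should sit only somewhat below that of a plain hexadiene. The forecaster argued that the reaction should run clearly downhill. It expected two internal alkenes and a phenyl group conjugated with one of them to supply the gain. The cis alkene at C2 and C9 should give a little of that back.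

Now for the climb. Here the level is ωB97M-V/def2-TZVP//B3LYP-D3(BJ)/def2-SVP in the gas phase, energies are told in electronic energy and a barrier is measured from the reactant at its lowest located minimum, save where something else is named. The calculation gives a 37.2 kcal/mol barrier above the reactant at its lowest located minimum, in electronic energy at ωB97M-V/def2-TZVP//B3LYP-D3(BJ)/def2-SVP in the gas phase. The blind forecast of 30.0 kcal/mol for the barrier in electronic energy above the reactant at its lowest located minimum at ωB97M-V/def2-TZVP//B3LYP-D3(BJ)/def2-SVP in the gas phase proved 7.2 kcal/mol too low.

Next, the geometries stay put while the method changes. The barrier in electronic energy above the reactant at its lowest located minimum in the gas phase, always with the saddle point and the minima on both sides as optimised at B3LYP-D3(BJ)/def2-SVP, comes to 28.4 kcal/mol at B3LYP-D3(BJ)/def2-SVP, 27.7 kcal/mol at B3LYP-D3(BJ)/6-31G(d), 37.3 kcal/mol at ωB97X-D/6-311+G(d,p) and 37.2 kcal/mol at ωB97M-V/def2-TZVP. Staying within the one functional, in electronic energy in the gas phase, the change from B3LYP-D3(BJ)/def2-SVP to B3LYP-D3(BJ)/6-31G(d)//B3LYP-D3(BJ)/def2-SVP moves the barrier, counted from the reactant at its lowest located minimum, by 0.7 kcal/mol: the two values count as about the same. Moving to a different functional and basis set, in electronic energy in the gas phase, the change from B3LYP-D3(BJ)/def2-SVP to ωB97X-D/6-311+G(d,p)//B3LYP-D3(BJ)/def2-SVP raises the barrier, counted from the reactant at its lowest located minimum, by 8.9 kcal/mol.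

Solvent comes last, with two continuum models for each of two solvents. First, at B3LYP-D3(BJ)/def2-SVP, in electronic energy, a conductor-like polarizable continuum model of acetonitrile in place of the gas phase moves the barrier, counted from the reactant at its lowest located minimum, by 0.5 kcal/mol: the two values count as about the same. Next, at B3LYP-D3(BJ)/def2-SVP, in electronic energy, the SMD (solvation model based on density) continuum model of acetonitrile in place of the gas phase lowers the barrier, counted from the reactant at its lowest located minimum, by 1.2 kcal/mol. Then, at B3LYP-D3(BJ)/def2-SVP, in electronic energy, a conductor-like polarizable continuum model of toluene in place of the gas phase moves the barrier, counted from the reactant at its lowest located minimum, by 0.2 kcal/mol: the two values count as about the same. Finally, at B3LYP-D3(BJ)/def2-SVP, in electronic energy, the SMD (solvation model based on density) continuum model of toluene in place of the gas phase moves the barrier, counted from the reactant at its lowest located minimum, by 1.0 kcal/mol: the two values count as about the same.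

That leaves where the step leads. The path has a reaction energy that comes to -6.8 kcal/mol between the minima at the two ends of the path, in electronic energy at ωB97M-V/def2-TZVP//B3LYP-D3(BJ)/def2-SVP in the gas phase. The geometry's own method gives a reaction energy that comes to -9.2 kcal/mol between the minima at the two ends of the path, in electronic energy at B3LYP-D3(BJ)/def2-SVP in the gas phase. The step also has a reaction energy that comes to -2.7 kcal/mol between the reactant and the product, each at its lowest located minimum, in electronic energy at ωB97M-V/def2-TZVP//B3LYP-D3(BJ)/def2-SVP in the gas phase. The blind forecast of -11.0 kcal/mol for the reaction energy in electronic energy between the reactant and the product, each at its lowest located minimum at ωB97M-V/def2-TZVP//B3LYP-D3(BJ)/def2-SVP in the gas phase proved 8.3 kcal/mol too low.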